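`C[c:2]1[cH:7][cH:1]c(=O)o[cH:8]1.FC(F)(F)[C:9]#[CH:3]>>C[C:2]1=[CH:7][C@@H:1]2C(=O)O[C@H:8]1[CH:3]=[C:9]2C(F)(F)F`

`C[c:2]1[cH:7][cH:1]c(=O)o[cH:8]1.FC(F)[C:9]#[CH:3]>>C[C:2]1=[CH:7][C@H:1]2C(=O)O[C@@H:8]1[CH:3]=[C:9]2C(F)F`

The two reactions drawn here belong to one class: read from left to right, each is a Diels-Alder reaction of a 2-pyrone with an alkyne.

Both reactions use the same pyrone, `C[c:2]1[cH:7][cH:1]c(=O)o[cH:8]1`: a six-membered ring of five carbons and one oxygen, with a carbonyl group beside the ring oxygen and a methyl group on C2. Ring carbons C1, C7, C2 and C8 form the diene, with C1 bonded to the carbonyl carbon and C8 bonded to the ring oxygen. The partner in each reaction is a terminal alkyne, whose C9-C3 triple bond has a hydrogen on C3. In both the trifluoromethyl member and the difluoromethyl member, two bonds form, C1-C9 and C8-C3, and no bond breaks. C1-C7 and C2-C8 drop to single bonds, C7-C2 rises to a double bond, and C9-C3 becomes a double bond. The one group that is changed sits on C9, an atom of a forming bond: a trifluoromethyl group in the trifluoromethyl member, a difluoromethyl group in the difluoromethyl member. Each product is a bicyclic lactone: a new six-membered carbon ring, C1, C7, C2, C8, C3, C9, holding the double bonds C7-C2 and C9-C3, is bridged between C1 and C8 by the ester unit of the former pyrone, with C9 carrying the changed group.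

Every barrier below is an electronic energy at B3LYP-D3(BJ)/def2-SVP; gaps of 1.0 kcal/mol or less are left uncalled; a barrier means, for both members, the height above the separated molecules; each structure is the one optimised in the gas phase, with the solvent model added by a single-point calculation.

For the trifluoromethyl member the barrier in the gas phase is 15.5 kcal/mol, for the difluoromethyl member it is 15.5 kcal/mol; to the tenth there is no gap: too close to call.

In a conductor-like polarizable continuum model of acetonitrile the barrier is 15.5 kcal/mol for the trifluoromethyl member and 16.7 kcal/mol for the difluoromethyl member; the trifluoromethyl member's is the lower by 1.2 kcal/mol.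

Between the gas phase and the conductor-like model of acetonitrile the two barriers move by 0.0 kcal/mol (the trifluoromethyl member) and +1.2 kcal/mol (the difluoromethyl member): the gap (the difluoromethyl member's barrier less the trifluoromethyl member's) goes from 0.0 kcal/mol to +1.2 kcal/mol and so moves by 1.2 kcal/mol.

Taking the counted pairs of the class together, 533 pairs of 315 reactions, a barrier's move has a median size of 1.2 kcal/mol, a gap's move one of 0.5 kcal/mol, and eight of ten gaps move by no more than 0.9 kcal/mol; among the 344 pairs with a called gap in the gas phase the order is the same in the conductor-like model of acetonitrile for 308, the other way round for none and too close to call for 36; this pair is one of those counted.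

Turning to a further pair of the class, carry the gap over from the gas phase to the conductor-like model of acetonitrile unchanged and allow 0.9 kcal/mol, which covers eight cases of ten; against a gap's 0.5 kcal/mol, a barrier's own median move is 1.2 kcal/mol: twice as much or more; these numbers leave aside how near the continuum model comes to the truth.

Here the gap moves by 1.2 kcal/mol, which is beyond the allowance of 0.9 kcal/mol; and an order that cannot be called in the gas phase is called in the conductor-like model of acetonitrile: the lower barrier is the trifluoromethyl member's.

How often such an estimate holds was counted on some computed cases of the class; for further cases it may hold less often.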